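Let us put on the board what the forecaster could see, and what not. It had the two reactants, `C[CH2:3][C:6](C)(C)[NH2:9]` and `[O:2]=[NH:7]`, the two products, `C[CH2:3][NH:7][OH:2]` and `C[C:6](C)=[NH:9]`, and the list of bonds that change. It saw no number of the calculation.

We read the drawings ourselves. In the amine, C6 carries two methyl groups, the ethyl group through C3, and the amino nitrogen N9, which bears H9. In the small partner O2 is doubly bonded to N7. On the product side C3-N7 forms and O2-H9 forms, while C3-C6 breaks and N9-H9 breaks. C6-N9 rises to a double bond, and N7-O2 drops to a single bond. The reacting atoms H9, O2, N7, C3, C6 and N9 close a ring of six atoms at the transition state.

Now the reasoning toward the guesses. The forecaster reasoned that handing a saturated carbon from one centre to another inside a ring should be costly, with poor overlap at C3. It thought that some things would soften this: a weak and reactive nitrogen-oxygen double bond, a lone pair on N9 that would push the ethyl group out, and the two methyl groups that would support a developing positive character at C6. Even so, the forecaster expected alkyl transfers of this kind to keep a high barrier. For the geometry, the forecaster expected the cleavage of the carbon-carbon bond to be the main event, with that bond stretched well beyond a normal single bond. The hydrogen, it thought, would stay mostly on N9 and only lean toward O2. The forecaster reasoned that the heavy atoms would be advanced and the hydrogen not, and it concluded that the transition state as a whole would be central.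

The saddle point and the energies are the RGD1 data set's: electronic energies at B3LYP-D3/TZVP in the gas phase, each side as the set optimised it, each molecule on its own. The set assigned the saddle point to this reaction with a trained classifier and reports no path followed from it at a DFT level. Bond orders (Wiberg, IAO basis) and IAO charges are ours, at B3LYP-D3(BJ)/def2-SVP on the set's geometries.

We begin at the breaking carbon-carbon bond. The optimised saddle point has a C3-C6 distance of 2.50 Å at the transition state, with a bond order of 0.32 for C3-C6. On that length, the forecast of 2.20 Å for C3-C6 is 0.30 Å shorter than the calculated value. The partner that receives C3 comes next: the computed structure shows a C3-N7 distance of 2.19 Å and a bond order of 0.41 for C3-N7.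

Then the hydrogen. In the calculation we find an N9-H9 distance of 1.04 Å and an O2-H9 distance of 1.63 Å. The forecast of 1.60 Å for O2-H9 is 0.03 Å shorter than the calculated value and counts as a hit. The bond orders on this side of the ring are a bond order of 0.76 for N9-H9 and a bond order of 0.13 for O2-H9. The two bonds that only change their order show a bond order of 1.41 for C6-N9 and a bond order of 1.52 for N7-O2.

How far has each bond come in this one picture? For the carbon transfer, C3-C6 has made 66% of its change in bond order, and C3-N7 has made 40% of its change in bond order. For the hydrogen transfer, N9-H9 has made 18% of its change in bond order, and O2-H9 has made 15% of its change in bond order. Across the ring, the four forming and breaking bonds have made 35% of their change in bond order on average. As to where the saddle point lies between the two sides, the blind forecast that the transition state would be central does not hold: the transition state is early.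

What remains on the board is the energies. The two sides differ by a -16.9 kcal/mol reaction energy. For the way back the data set has a reverse barrier above the separate products that comes to 65.7 kcal/mol. In the forward direction we arrive at a barrier above the separate reactants that comes to 48.8 kcal/mol. Against this number, the blind forecast of 50.0 kcal/mol for the barrier lies 1.2 kcal/mol over the calculated value and counts as a hit.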